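Notes to self, reading the groups at the reacting atoms straight off the drawing: `C[N+:6](=[CH2:8])[CH-:10]/[CH:4]=[C:3](/C(F)(F)F)[CH3:1]>>C[N:6]([CH3:8])/[CH:10]=[CH:4]\[C:3](C(F)(F)F)=[CH2:1]`. The step drawn here, read from left to right, is a [1,6] shift of hydrogen from a methyl group, cis to the dipole on the far carbon of the vinyl group, to the methylene end of a vinyl azomethine ylide, giving an N-methyl-1-aminodiene. The reactant has no net charge, with a formal plus on N6 and a formal minus on C10. N6 bears a methyl group, a double bond to the methylene carbon C8, and a single bond to C10. C10 bears one hydrogen and has a single bond to C4, and C4 bears one hydrogen and has a double bond to C3. C3 bears the trifluoromethyl group and the methyl carbon C1, and C1 holds H1 and two other hydrogens. Now the changes. H1-C1 breaks and H1-C8 forms. N6-C8 drops to a single bond, and C8 is now a second methyl group on N6. C1-C3 rises to a double bond, and C1 is now a terminal methylene on C3. C3-C4 drops to a single bond and C4-C10 rises to a double bond. The product carries neither formal charge. Electronic energies in the gas phase, barriers from the reactant at its lowest located minimum; both levels on geometries from B3LYP-D3(BJ)/def2-SVP. This step's barrier reads 7.7 kcal/mol at B3LYP-D3(BJ)/def2-SVP and 9.8 kcal/mol at B3LYP-D3(BJ)/def2-TZVP, a move by +2.1 kcal/mol. Computed alike, 127 steps of its class show a median move of +2.2 kcal/mol; between +1.8 kcal/mol and +2.5 kcal/mol fall eight of ten moves: this step lies inside that span. A next step of this class computed alike: its barrier at B3LYP-D3(BJ)/def2-SVP plus the class's median, give or take 0.4 kcal/mol, is what to expect at B3LYP-D3(BJ)/def2-TZVP: it held in eight of ten or more of these steps. The bare distance between this step's two barriers is 2.1 kcal/mol; after the median is added the sum, 9.9 kcal/mol, stands 0.1 kcal/mol away, within the allowance. The 127 steps counted include this step.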